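Notes to self, starting from the drawing. The nitrile ylide `C[C:1]#[N+:3][CH2-:7]` has three atoms to watch: C1 carries a methyl group and is joined to N3, and N3 is joined to C7, a bare methylene end with no substituent. The alkene `C/[CH:8]=[CH:9]/C1CCC1` is trans, with a methyl group on C8 and a cyclobutyl group on C9. Each alkene carbon has just that one alkyl group and a hydrogen.

Each end of the ylide can pair with either alkene carbon, and that is the fork. Path 1 is `C[C:1]#[N+:3][CH2-:7].C/[CH:8]=[CH:9]/C1CCC1>>C[C:1]1=[N:3][CH2:7][C@@H:9](C2CCC2)[C@@H:8]1C`: C1-C8 forms and C7-C9 forms, which puts the methyl-bearing carbon beside C1 and the cyclobutyl-bearing carbon beside C7. Path 2 is `C[C:1]#[N+:3][CH2-:7].C/[CH:8]=[CH:9]/C1CCC1>>C[C:1]1=[N:3][CH2:7][C@@H:8](C)[C@@H:9]1C1CCC1`: C1-C9 forms and C7-C8 forms, with the pairing swapped. On either path the alkene double bond C9-C8 drops to a single bond, and the triple bond C1-N3 drops to a double bond. Each product is a cyclic imine with a five-membered ring: `CC1=NC[C@@H](C2CCC2)[C@@H]1C` from path 1 and `CC1=NC[C@@H](C)[C@@H]1C1CCC1` from path 2. The two differ in where the methyl and cyclobutyl groups stand on the ring.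

The forecaster reasoned that the two alkyl groups would be of similar electronic character. It thought that the electronic preference between the pairings would be weak, and it reasoned that size would have to decide. The forecaster judged cyclobutyl to be the larger group. The forecaster reasoned that the methyl group on C1 would make the alkene carbon paired with C1 the sensitive one. Path 2 would push the cyclobutyl group near that methyl group in the forming ring, and path 1 would send it toward the unsubstituted C7. The forecaster expected that path 1 would have the lower barrier.

What follows is electronic energy at ωB97M-V/def2-TZVP on geometries from B3LYP-D3(BJ)/def2-SVP in the gas phase, with each barrier counted from the separated molecules, wherever nothing else is named. The blind forecast that path 1 would have the lower barrier does not hold: the barrier in electronic energy above the separated molecules at ωB97M-V/def2-TZVP//B3LYP-D3(BJ)/def2-SVP in the gas phase on path 2, 8.4 kcal/mol, and that on path 1, 8.3 kcal/mol, are about the same.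

Now the two transition states, and how far each new bond has come. By bond order is meant the Wiberg bond order in the IAO basis, at B3LYP-D3(BJ)/def2-SVP. The transition state is early in both paths. Looking at the new bonds one pair at a time, C1-C9 has made 23% of its change in bond order at the transition state of path 2, and C7-C8 has made 24% of its change in bond order. Read side by side, C7-C8 and C1-C9 are about equally far along at the transition state of path 2. The swapped pairing comes next: C1-C8 has made 24% of its change in bond order at the transition state of path 1, and C7-C9 has made 23% of its change in bond order. Here too, C1-C8 and C7-C9 are about equally far along at the transition state of path 1. Setting the paths next to each other on these shares, the two paths are about the same in the mean share of their change in bond order that the two forming bonds have made and the synchronicity, all at the transition state.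

Back to the barriers, put as one figure: the barrier in electronic energy above the separated molecules at ωB97M-V/def2-TZVP//B3LYP-D3(BJ)/def2-SVP in the gas phase of path 1 and that of path 2 lie 0.1 kcal/mol apart, which counts as about the same. On the fork itself, path 1 and path 2 lie too close to name a winner. At the product end, the reaction energy in electronic energy between the separate, relaxed molecules of the two sides at ωB97M-V/def2-TZVP//B3LYP-D3(BJ)/def2-SVP in the gas phase on path 2, -77.4 kcal/mol, and that on path 1, -77.4 kcal/mol, are about the same. One more comparison of the two barriers closes these notes: the barrier in electronic energy above the separated molecules at B3LYP-D3(BJ)/def2-SVP in the gas phase on path 2, 5.5 kcal/mol, and that on path 1, 5.3 kcal/mol, are about the same.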